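As drawn, the diene `[CH2:9]=[CH:7]/[CH:1]=[CH:6]/C` carries a methyl group on C6, while its other end, C9, is an unsubstituted methylene carbon. In the alkene partner `[CH2:2]=[CH:4]C(=O)OCC#N`, C4 bears an ester group whose alkoxy side ends in a cyano group, and C2 is a plain methylene end. The product `C[C@H:6]1[CH:1]=[CH:7][CH2:9][CH2:2][C@@H:4]1C(=O)OCC#N` is a cyclohexene in which the methyl-bearing carbon and the ester-bearing carbon are neighbours. To get there, C9-C2 forms and C6-C4 forms. C7-C1 rises to a double bond, and each of C9-C7, C1-C6 and C2-C4 drops to a single bond. At the saddle point the reacting atoms form a ring of six atoms, and the path treated here is the exo one, with the ester carbonyl group s-cis to the reacting C2-C4 double bond.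

The forecaster reasoned that the ester group pulls electron density from the alkene, and that the cyano-bearing alkoxy side pulls further density away through the oxygen. It reasoned that this should lower the barrier relative to an unactivated alkene. For the reaction energy, the forecaster argued that trading two pi bonds for two sigma bonds should release much energy, tempered by the substituents.

A convention comes before any value: energies are given in electronic energy at ωB97M-V/def2-TZVP//B3LYP-D3(BJ)/def2-SVP in the gas phase, unless something else is named, and a barrier is counted from the separated molecules. For this saddle point the calculation yields a barrier in electronic energy above the separated molecules at ωB97M-V/def2-TZVP//B3LYP-D3(BJ)/def2-SVP in the gas phase that comes to 14.1 kcal/mol. Regarding the height of the climb, the blind forecast of 19.0 kcal/mol for the barrier in electronic energy above the separated molecules at ωB97M-V/def2-TZVP//B3LYP-D3(BJ)/def2-SVP in the gas phase lies 4.9 kcal/mol over the calculated value. The cyclohexene side is reached with a reaction energy in electronic energy between the separate, relaxed molecules of the two sides at ωB97M-V/def2-TZVP//B3LYP-D3(BJ)/def2-SVP in the gas phase that comes to -46.1 kcal/mol. The blind forecast of -36.0 kcal/mol for the reaction energy in electronic energy between the separate, relaxed molecules of the two sides at ωB97M-V/def2-TZVP//B3LYP-D3(BJ)/def2-SVP in the gas phase lies 10.1 kcal/mol over the calculated value.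

The same saddle point can be quoted with other values once the geometries are kept and the energy is evaluated otherwise: the barrier in electronic energy above the separated molecules in the gas phase, always with the saddle point and the minima on both sides as optimised at B3LYP-D3(BJ)/def2-SVP, comes to 6.1 kcal/mol at B3LYP-D3(BJ)/def2-SVP, 10.5 kcal/mol at B3LYP-D3(BJ)/def2-TZVP, 9.0 kcal/mol at M06-2X/6-31G(d), 4.4 kcal/mol at PBE0-D3(BJ)/def2-SVP and 14.1 kcal/mol at ωB97M-V/def2-TZVP. Set against the level of the geometry itself, going from B3LYP-D3(BJ)/def2-SVP to B3LYP-D3(BJ)/def2-TZVP//B3LYP-D3(BJ)/def2-SVP, in electronic energy in the gas phase, raises the barrier, counted from the separated molecules, by 4.4 kcal/mol. With another functional, going from B3LYP-D3(BJ)/def2-SVP to M06-2X/6-31G(d)//B3LYP-D3(BJ)/def2-SVP, in electronic energy in the gas phase, raises the barrier, counted from the separated molecules, by 2.8 kcal/mol. In the remaining case, going from B3LYP-D3(BJ)/def2-SVP to PBE0-D3(BJ)/def2-SVP//B3LYP-D3(BJ)/def2-SVP, in electronic energy in the gas phase, lowers the barrier, counted from the separated molecules, by 1.7 kcal/mol.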